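At the reactant end of the path stands a secondary alcohol, `CCC[C@@H:5]([CH3:8])[OH:3]`. Its one stereocentre, C5, carries four groups: the hydroxyl oxygen O3 with its hydrogen H3, the methyl carbon C8, a hydrogen, and a propyl chain. The step under discussion is drawn as `CCC[C@H:5]([OH:3])[CH3:8]>>CCC[CH:5]=[O:3].[CH4:8]`. On the right stand two molecules, the aldehyde `CCC[CH:5]=[O:3]` and methane `C`. In the aldehyde, C5 is the carbonyl carbon, with its hydrogen and the propyl chain still attached.

Reading the two sides against each other gives the bonds that change. O3-H3 breaks. C8-H3 is a new bond, and H3 ends up on the methyl carbon. C5-C8 breaks, and the methyl carbon leaves the skeleton as methane. C5-O3 rises to a double bond. So one bond forms, two break, and one changes its order, while the bonds of the propyl chain stay as drawn. The reacting atoms C5, O3, H3 and C8 form a ring of four atoms at the transition state.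

The structures name these bonds and leave the rest open. How high does the path climb to that ring of four atoms? Where does the transition state lie within the stretch of the path in which the bonds change? And do the bonds change together or one after the other?

An account of the path needs energies and bond orders. Throughout, barriers are counted from the minimum at the reactant end of the path; unless something else is named they are given in electronic energy, in the gas phase, at B3LYP-D3(BJ)/def2-SVP. Likewise, bond orders are Wiberg bond orders in the IAO basis.

Three contacts carry the account from here on, each with a distance and a bond order: H3 to C8, H3 to O3, and C5 to C8. The place to begin is on the climb, where all three can be read off the molecule at once. In the calculation, at 24% of the stretch of the path in which the bonds change the electronic energy at B3LYP-D3(BJ)/def2-SVP in the gas phase is 72.0 kcal/mol above the minimum at the reactant end of the path, with C8-H3 at 1.65 Å (bond order 0.08), O3-H3 at 1.10 Å (0.59), C5-C8 at 1.95 Å (0.75).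

The next place to look is the saddle point itself, the structure with the ring of four atoms. How high does it stand? The calculation assigns it a barrier of 87.1 kcal/mol in electronic energy above the minimum at the reactant end of the path at B3LYP-D3(BJ)/def2-SVP in the gas phase. Beside it the computed values include a barrier of 88.4 kcal/mol in electronic energy above the minimum at the reactant end of the path at ωB97M-V/def2-TZVP//B3LYP-D3(BJ)/def2-SVP in the gas phase.

Where on the stretch does this saddle point lie? The transition state comes at 39% of the stretch of the path in which the bonds change, and judged by how far the bond changes have come, the transition state is central. As for the form of the profile, the path runs in one stage.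

That leaves the bonds among themselves. Taken bond by bond, the computed path places each one on the stretch: C8-H3 is half changed at 49% of the stretch of the path in which the bonds change; O3-H3 is half changed at 31% of that stretch; C5-C8 is half changed at 37% of that stretch. The saddle point allows a comparison of its own with the new bond to H3. O3-H3 is further along than C8-H3 at the transition state, and at the transition state, C8-H3 is less advanced than C5-C8.

Then attention turns to what remains of O3-H3 and C5-C8, and to the new bond C8-H3, on the far side of the saddle point. On the computed path, at 78% of the stretch of the path in which the bonds change the electronic energy at B3LYP-D3(BJ)/def2-SVP in the gas phase is 56.5 kcal/mol above the minimum at the reactant end of the path, with C8-H3 at 1.06 Å (bond order 0.77), O3-H3 at 1.70 Å (0.01), C5-C8 at 2.15 Å (0.09).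

At 78% of that stretch the path is not yet at its end: the energy there lies 48.5 kcal/mol above the minimum at the product end of the path. For the step as drawn, the calculation finds a reaction energy of 8.0 kcal/mol in electronic energy between the minima at the two ends of the path at B3LYP-D3(BJ)/def2-SVP in the gas phase.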